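`C[C:8](=[O:1])[C:5](c1ccccn1)=[C:9]=[O:4].CO[C:7]#[CH:6]>>CO[c:7]1[c:9](=[O:4])[c:5](-c2ccccn2)[c:8](C)[o:1][cH:6]1`

`C[C:8](=[O:1])[C:5](c1ccccn1)=[C:9]=[O:4].C[C:7]#[CH:6]>>C[c:8]1[o:1][cH:6][c:7](C)[c:9](=[O:4])[c:5]1-c1ccccn1`

One class holds both reactions shown: taken from left to right as drawn, either one is a [4+2] cycloaddition of an alpha-oxoketene with an alkyne to a 4H-pyran-4-one.

Same in both: the left-hand side has one alpha-oxoketene molecule. Its C5 carries the pyridine ring, has a double bond to the ketene carbon C9, which bears O4, and is joined to the carbonyl carbon C8, which bears O1 and a methyl group. Beside it stands a terminal alkyne, with the hydrogen on C6 and a substituent on C7. That substituent is the one change: a methoxy group in the methoxy member, a methyl group in the methyl member.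

The right-hand side of each member is one molecule, with a six-membered ring holding one ring oxygen and a ring carbonyl. Ring order, in both: O1, C6, C7, C9, C5, C8, back to O1. Two bonds are new on the right-hand side: O1-C6 and C9-C7. Nothing is gone outright: each pair of atoms bonded on the left-hand side is still bonded on the right-hand side. Written with localised bonds, O1-C8 drops to a single bond, and C5-C9 drops to a single bond. C8-C5 rises to a double bond, and the triple bond C6-C7 becomes a double bond.

The changed group stands on C7 on both sides: on an alkyne carbon on the left-hand side, on a ring carbon on the right-hand side. So it sits directly on an atom whose bonds change, C7 being an end of both C9-C7 and C6-C7.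

Right-hand side less left-hand side, taken between the separate, relaxed molecules of the two sides: that is either member's reaction energy; two reaction energies within 1.0 kcal/mol of each other are too close to call; otherwise the more negative one is named as the lower; the four reaction energies are computed at B3LYP-D3(BJ)/def2-SVP for the gas phase; structures are not part of the comparison: reactants and products are those of B3LYP-D3(BJ)/def2-SVP, and so are the harmonic frequencies; in the zero-point-corrected energy each molecule's electronic energy is raised by the zero-point energy of its harmonic vibrations.

For the reaction energy in electronic energy the calculation returns -64.6 kcal/mol for the methoxy member and -60.9 kcal/mol for the methyl member: the methoxy member is lower in reaction energy by 3.7 kcal/mol.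

The methoxy member has a reaction energy of -59.1 kcal/mol in the zero-point-corrected energy, the methyl member one of -55.2 kcal/mol; the two differ by 3.9 kcal/mol, with the methoxy member the lower.

On paper, the methyl member's reaction forwards and the methoxy member's backwards add up to an exchange, whose energy is the methyl member's reaction energy less the methoxy member's.

The step from electronic energy to the zero-point-corrected energy changes the reaction energy of the methoxy member by +5.5 kcal/mol and that of the methyl member by +5.7 kcal/mol; the difference was +3.7 kcal/mol and becomes +3.9 kcal/mol: a change of 0.2 kcal/mol.

For this class the count runs over 333 pairs, which draw on 229 reactions: the median shift of a reaction energy is 5.6 kcal/mol in size, the median change of a difference 0.1 kcal/mol; eight in ten differences change by 0.3 kcal/mol or less; for the 217 pairs that can be ranked in electronic energy, the ranking in the zero-point-corrected energy is the same in 214, reversed in none and too close to call in 3; this pair was itself counted.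

Looking ahead to the next pair of this class, no correction is applied: the difference in electronic energy is taken over in the zero-point-corrected energy, and eight times out of ten that misses by 0.3 kcal/mol or less; the ranking is kept in 214 of 217 ranked pairs; single reaction energies are shifted at least twice as much, 5.6 kcal/mol against 0.1 kcal/mol in the median; the accuracy of the harmonic treatment is not what these counts test.

In this pair the difference changes by 0.2 kcal/mol, within the rule's 0.3 kcal/mol; and the methoxy member keeps the lower reaction energy from electronic energy to the zero-point-corrected energy.

How often such an estimate holds was counted on some computed cases of the class; for further cases it may hold less often.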